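`C/[CH:5]=[CH:8]/[CH2:3][O:9]/[CH:1]=[CH:2]\c1ccc(Cl)cc1`

Notes to self on this step, structures first. C2 carries a chlorophenyl ring and is double-bonded to C1. C1 holds O9, O9 holds the methylene carbon C3, and C3 is joined to C8, which is double-bonded to C5. C5 carries a methyl group. The step as drawn is `C/[CH:5]=[CH:8]/[CH2:3][O:9]/[CH:1]=[CH:2]\c1ccc(Cl)cc1>>C[C@@H:5]([CH:8]=[CH2:3])[C@H:2](c1ccc(Cl)cc1)[CH:1]=[O:9]`. As drawn, from left to right, this step is a Claisen-type [3,3]-sigmatropic rearrangement of an allyl vinyl or allyl aryl ether, sulfide or amine. Reading the two sides against each other: C2-C5 forms and O9-C3 breaks, C1-O9 rises to a double bond and C3-C8 rises to a double bond, C2-C1 drops to a single bond and C8-C5 drops to a single bond. The chlorophenyl ring stays on C2 and the methyl group stays on C5, so these two groups end up on the two carbons of the new bond.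

The forecaster expected a path in one stage through a single transition state. The forecaster reasoned that the aryl group on C2 would stabilize the dissociating fragment, and that the methyl group on C5 would stabilize the allylic fragment. So O9-C3 should run ahead of C2-C5. The forecaster pictured a dissociative structure with the breaking bond advanced and the forming bond still long. It judged that the transition state would be central. The forecaster reasoned that the aryl group and the methyl group would each lower the barrier relative to the unsubstituted parent. The dispersion correction should lower it further by stabilizing the compact chair.

On to the path. For the energies, unless the sentence names something else, read every energy as electronic energy at B3LYP-D3(BJ)/def2-SVP in the gas phase and every barrier as measured from the minimum at the reactant end of the path. For the bonds, the bond orders are of Wiberg's kind, in the IAO basis. The bonds to watch are C2-C5 and O9-C3: the point at 26% of the stretch of the path in which the bonds change has an electronic energy at B3LYP-D3(BJ)/def2-SVP in the gas phase of 21.7 kcal/mol above the minimum at the reactant end of the path, with 2.65 Å for C2-C5 (bond order 0.13), 1.88 Å for O9-C3 (0.52). In the optimised transition state the reacting atoms form a ring of six, in a chair. Where on the path does that transition state lie? The transition state comes at 40% of the stretch of the path in which the bonds change. The blind forecast that the transition state would be central holds: judged by how far the bond changes have come at the transition state, 45% on average (under 40% early, over 60% late), the transition state is central; the per cent of the stretch says where it lies on the way, which is another measure. Which of C2-C5 and O9-C3 changes first, or do they move together? The blind forecast that O9-C3 would change before C2-C5 along the path holds: along the path O9-C3 changes before C2-C5. Bond by bond, O9-C3 reaches half of its change at 30% of the stretch of the path in which the bonds change, and C2-C5 reaches half of its change at 63% of that stretch. The blind forecast that the path would run in one stage holds: the path runs in one stage.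

How high is the transition state? The calculation arrives at a barrier that comes to 30.1 kcal/mol in electronic energy above the minimum at the reactant end of the path at ωB97M-V/def2-TZVP//B3LYP-D3(BJ)/def2-SVP in the gas phase. Beside it stands a barrier that comes to 23.5 kcal/mol in electronic energy above the minimum at the reactant end of the path at B3LYP-D3(BJ)/def2-SVP in the gas phase. The blind forecast of 26.0 kcal/mol for the barrier in electronic energy above the minimum at the reactant end of the path at B3LYP-D3(BJ)/def2-SVP in the gas phase turned out 2.5 kcal/mol too high.

Then C2-C5 and O9-C3 again: the point at 98% of the stretch of the path in which the bonds change has an electronic energy at B3LYP-D3(BJ)/def2-SVP in the gas phase of 0.1 kcal/mol above the minimum at the reactant end of the path, with 1.69 Å for C2-C5 (bond order 0.85), 2.60 Å for O9-C3 (0.02). From the point at 98% of that stretch the energy has 9.1 kcal/mol yet to fall to the minimum at the product end of the path. The step has a -9.0 kcal/mol reaction energy in electronic energy between the minima at the two ends of the path at B3LYP-D3(BJ)/def2-SVP in the gas phase.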